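`COC(=O)[N-:1]/[N+:7](C)=[N:8]/C.N#CC[C:9]#[CH:5]`

Student: How high is the barrier of this step, and how much does that number depend on the level of theory?

Tutor: Let's begin with the bonds. Two are drawn as forming, N8-C5 and N1-C9, in this reaction: `COC(=O)[N-:1]/[N+:7](C)=[N:8]/C.N#CC[C:9]#[CH:5]>>COC(=O)[N:1]1[N:7](C)[N:8](C)[CH:5]=[C:9]1CC#N`. No bond is drawn as breaking outright, yet two are drawn differently on the two sides: N8-N7 drops to a single bond, and C5-C9, a triple bond on the left, stands as a double bond on the right. Now read the atoms. N1 carries the ester group and the formal negative charge, N7 carries a methyl group and the formal positive charge, and N8 carries a methyl group. C5 is the terminal carbon of the triple bond, and C9 carries the cyanomethyl group. N1, N7, N8, C5 and C9 end up in a ring of five atoms.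

The step drawn here, read from left to right, is a 1,3-dipolar cycloaddition of an azimine to an alkyne.

The saddle point and the minima on both sides were optimised at B3LYP-D3(BJ)/def2-SVP, and every other level here is a single point on those geometries. That leaves two open questions. How high is the saddle point above the two molecules? And how far apart do the levels put that number?

Let me fix the convention: energies are given in electronic energy at B3LYP-D3(BJ)/def2-SVP in the gas phase and a barrier is counted from the separated molecules, unless something else is named. The geometry's own level yields a barrier that comes to 4.7 kcal/mol in electronic energy above the separated molecules at B3LYP-D3(BJ)/def2-SVP in the gas phase.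

Now the single points. Changing the basis set alone brings a barrier that comes to 10.5 kcal/mol in electronic energy above the separated molecules at B3LYP-D3(BJ)/def2-TZVP//B3LYP-D3(BJ)/def2-SVP in the gas phase. Keeping that basis set and changing the functional brings a barrier that comes to 12.7 kcal/mol in electronic energy above the separated molecules at M06-2X/def2-TZVP//B3LYP-D3(BJ)/def2-SVP in the gas phase. Another functional on the same basis set brings a barrier that comes to 9.1 kcal/mol in electronic energy above the separated molecules at PBE0-D3(BJ)/def2-TZVP//B3LYP-D3(BJ)/def2-SVP in the gas phase.

What about the two ends of the path, the separate reactants and the product? The geometry's own level has a reaction energy that comes to -69.7 kcal/mol in electronic energy between the separate, relaxed molecules of the two sides at B3LYP-D3(BJ)/def2-SVP in the gas phase. With the basis set changed, the calculation has a reaction energy that comes to -59.7 kcal/mol in electronic energy between the separate, relaxed molecules of the two sides at B3LYP-D3(BJ)/def2-TZVP//B3LYP-D3(BJ)/def2-SVP in the gas phase. The next single point has a reaction energy that comes to -65.0 kcal/mol in electronic energy between the separate, relaxed molecules of the two sides at M06-2X/def2-TZVP//B3LYP-D3(BJ)/def2-SVP in the gas phase. The remaining one has a reaction energy that comes to -69.1 kcal/mol in electronic energy between the separate, relaxed molecules of the two sides at PBE0-D3(BJ)/def2-TZVP//B3LYP-D3(BJ)/def2-SVP in the gas phase.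

Back to the barrier, and to your second question: by how much does each single point differ from the geometry's own level? Taking the levels in the same order, with B3LYP-D3(BJ)/def2-SVP as the reference, B3LYP-D3(BJ)/def2-TZVP//B3LYP-D3(BJ)/def2-SVP gives a barrier, counted from the separated molecules, that is 5.8 kcal/mol higher, in electronic energy in the gas phase. Next, with B3LYP-D3(BJ)/def2-SVP as the reference, M06-2X/def2-TZVP//B3LYP-D3(BJ)/def2-SVP gives a barrier, counted from the separated molecules, that is 8.0 kcal/mol higher, in electronic energy in the gas phase. And finally, with B3LYP-D3(BJ)/def2-SVP as the reference, PBE0-D3(BJ)/def2-TZVP//B3LYP-D3(BJ)/def2-SVP gives a barrier, counted from the separated molecules, that is 4.4 kcal/mol higher, in electronic energy in the gas phase.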